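Student: In `[H]/[N:1]=[C:3](\N)[O:6][CH2:7]C>>C[CH2:7][NH:1][C:3](N)=[O:6]`, what has to happen to the ethyl group, and how high is the hill?

Begin with the groups as drawn. In the reactant `[H]/[N:1]=[C:3](\N)[O:6][CH2:7]C`, C3 carries three heteroatoms: the imine nitrogen N1, which bears one hydrogen, an amino group, and the oxygen O6. O6 in turn is bonded to C7, the methylene carbon of the ethyl group, and C7 carries a methyl group. In the product `C[CH2:7][NH:1][C:3](N)=[O:6]`, the same ethyl group sits on N1, and O6 is a carbonyl oxygen. So C7-O6 breaks and C7-N1 forms. As drawn, C3-N1 drops to a single bond and C3-O6 rises to a double bond. The reacting atoms N1, C3, O6 and C7 form a ring of four atoms at the transition state.

What would one expect from the structures alone? The forecaster reasoned that so small a ring could not put the incoming nitrogen and the departing oxygen in line at C7. It pictured the ethyl fragment as cation-like over a negatively charged unit of N1, C3 and O6, and it thought this electronically unfavourable, so the barrier should be raised even with a more stable product. The forecaster argued that the amino group on C3 would steady the negative charge and that the methyl group on C7 would steady the positive character. With this ion-pair-like character, both partial bonds were expected to be stretched. The forecaster thought that oxygen would carry negative charge better and so would let go readily. It therefore expected the breaking of C7-O6 to be further along at the saddle point than the making of C7-N1.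

The saddle point and the energies are the RGD1 data set's: electronic energies at B3LYP-D3/TZVP in the gas phase, each side as the set optimised it. The set assigned the saddle point to this reaction with a trained classifier and reports no path followed from it at a DFT level. Bond orders (Wiberg, IAO basis) and IAO charges are ours, at B3LYP-D3(BJ)/def2-SVP on the set's geometries. The set lists the step the other way round, so the barrier at the set's level is counted from the set's energies of the saddle point and of the side told here as the reactant.

Look at the geometry of the four-membered ring. The optimised saddle point has 2.14 Å for C7-O6 and 2.24 Å for C7-N1 at the transition state. For the breaking bond, the forecast of 2.05 Å for C7-O6 came out 0.09 Å too short, which counts as a hit. On the bond to nitrogen: the forecast of 2.15 Å for C7-N1 came out 0.09 Å too short, which counts as a hit. In bond orders the calculation finds C7-O6 with a bond order of 0.36 and C7-N1 with a bond order of 0.38. Now set the two bonds side by side. The forecast that C7-O6 would be further along than C7-N1 at the transition state holds: C7-O6 is further along than C7-N1 at the transition state; by the shares of their change, 62% for C7-O6 and 37% for C7-N1. As for where the saddle point lies between the two sides, on average the two forming and breaking bonds stand at 50% of their change in bond order, and the saddle point is central.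

Now your second question. The climb comes out as a 50.2 kcal/mol barrier above the reactant. Regarding that height, the blind forecast of 57.0 kcal/mol for the barrier came out 6.8 kcal/mol too high. Comparing the two sides, the step has a reaction energy that comes to -21.6 kcal/mol. The way back from the urea faces a reverse barrier above the product that comes to 71.8 kcal/mol.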